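`FC(F)[N+:11]#[C-:10].CS[c:8]1[n:1][n:6][c:3](SC)[n:4][n:5]1`

C10 is the terminal carbon of an isocyanide, and its neighbour N11 carries a difluoromethyl group. The partner is a six-membered ring of four nitrogens and two carbons. The ring carbons C3 and C8 stand opposite each other, and each bears a methylthio group. The step as drawn is `FC(F)[N+:11]#[C-:10].CS[c:8]1[n:1][n:6][c:3](SC)[n:4][n:5]1>>CS[C@:8]12[C:10](=[N:11]C(F)F)[C@:3](SC)([N:6]=[N:1]1)[N:4]=[N:5]2`.

The step drawn here, read from left to right, is a [4+1] cycloaddition of an isocyanide to a 1,2,4,5-tetrazine.

What changes in the drawing? C10-C8 and C10-C3 are the new bonds, so C10 ends up joined to both ring carbons. C8-N5, C8-N1, C3-N6 and N4-C3 each drop to a single bond, while N5-N4 and N6-N1 each rise to a double bond. C10-N11 goes from triple to double.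

How hard should this be? The forecaster reasoned that an electron-poor ring would give up its stabilisation readily. The difluoromethyl group should make C10 a poorer nucleophile than the carbon of a simple isocyanide, and that should raise the barrier somewhat. The forecaster expected a distortion cost from bringing C10 close to two carbons at once.

What should the step release? The forecaster reasoned that two new carbon-carbon bonds and the loss of the triple bond would outweigh what the ring would give up. The forecaster expected the cage with its two azo bridges to pay back part of that gain. The forecaster concluded that the step would still release energy on balance.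

How high is the climb? Unless something else is named, an energy here is an electronic energy at ωB97M-V/def2-TZVP on geometries from B3LYP-D3(BJ)/def2-SVP in the gas phase and a barrier is counted from the separated molecules. For this saddle point the calculation arrives at a barrier that comes to 21.6 kcal/mol above the separated molecules, in electronic energy at ωB97M-V/def2-TZVP//B3LYP-D3(BJ)/def2-SVP in the gas phase. The blind forecast of 25.0 kcal/mol for the barrier in electronic energy above the separated molecules at ωB97M-V/def2-TZVP//B3LYP-D3(BJ)/def2-SVP in the gas phase proved 3.4 kcal/mol too high.

What do other levels make of the same structures? On the geometries optimised at B3LYP-D3(BJ)/def2-SVP, the saddle point's and those of the minima on both sides, the barrier in electronic energy above the separated molecules in the gas phase comes to 18.0 kcal/mol at B3LYP-D3(BJ)/def2-SVP, 18.1 kcal/mol at M06-2X/6-31G(d), 12.6 kcal/mol at PBE0-D3(BJ)/def2-SVP, 23.6 kcal/mol at ωB97X-D/def2-TZVP and 21.6 kcal/mol at ωB97M-V/def2-TZVP. The level of the geometries serves as the reference for three comparisons. Set against B3LYP-D3(BJ)/def2-SVP, M06-2X/6-31G(d)//B3LYP-D3(BJ)/def2-SVP moves the barrier, counted from the separated molecules, by 0.1 kcal/mol: the two values count as about the same; both barriers are in electronic energy in the gas phase. Next, set against B3LYP-D3(BJ)/def2-SVP, PBE0-D3(BJ)/def2-SVP//B3LYP-D3(BJ)/def2-SVP lowers the barrier, counted from the separated molecules, by 5.4 kcal/mol; both barriers are in electronic energy in the gas phase. Finally, set against B3LYP-D3(BJ)/def2-SVP, ωB97X-D/def2-TZVP//B3LYP-D3(BJ)/def2-SVP raises the barrier, counted from the separated molecules, by 5.6 kcal/mol; both barriers are in electronic energy in the gas phase.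

Where does the step lead? The path ends with a 3.0 kcal/mol reaction energy between the minima at the two ends of the path, in electronic energy at ωB97M-V/def2-TZVP//B3LYP-D3(BJ)/def2-SVP in the gas phase. The geometry's own level gives an 8.4 kcal/mol reaction energy between the minima at the two ends of the path, in electronic energy at B3LYP-D3(BJ)/def2-SVP in the gas phase. The separated species show a -5.8 kcal/mol reaction energy between the separate, relaxed molecules of the two sides, in electronic energy at ωB97M-V/def2-TZVP//B3LYP-D3(BJ)/def2-SVP in the gas phase. The blind forecast of -21.0 kcal/mol for the reaction energy in electronic energy between the separate, relaxed molecules of the two sides at ωB97M-V/def2-TZVP//B3LYP-D3(BJ)/def2-SVP in the gas phase proved 15.2 kcal/mol too low.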